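`C[C@:5]1(C2CCC2)[CH:7]=[CH:8][CH2:6][S:4]1(=O)=O>>C/[C:5](C1CCC1)=[CH:7]\[CH:8]=[CH2:6].O=[S:4]=O`

`CC(C)C[C@@:5]1(C)[CH:7]=[CH:8][CH2:6][S:4]1(=O)=O>>CC(C)C/[C:5](C)=[CH:7]/[CH:8]=[CH2:6].O=[S:4]=O`

As drawn, from left to right, either reaction is a cheletropic loss of sulfur dioxide from a 3-sulfolene to a diene.

What stays the same in both reactions is the ring and the way it comes apart. Each reactant is a five-membered ring of four carbon atoms and one sulfur atom, and the sulfur carries two oxygen atoms. Going round the ring, S4 is bonded to C5, C5 to C7, C7 to C8 through the ring's double bond, C8 to C6, and C6 back to S4. In the cyclobutyl member and in the isobutyl member alike, C5-S4 and C6-S4 break, and no bond forms between atoms that were apart. Within the carbon chain, C5-C7 rises to a double bond, C8-C6 rises to a double bond, and C7-C8 drops to a single bond. C5 carries a methyl group in both members. The one group that is changed stands on C5 as well: a cyclobutyl ring in the cyclobutyl member, an isobutyl group in the isobutyl member. C5 is one end of the breaking bond C5-S4, which places the varied group directly on a reacting atom. The products are an open-chain diene, with C6 as its methylene end and C5 as the other end, and sulfur dioxide, which holds S4 and its two oxygen atoms.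

The numbers compared are barriers at B3LYP-D3(BJ)/def2-SVP in the gas phase; one set of geometries, from B3LYP-D3(BJ)/def2-SVP, serves both kinds of energy, and the harmonic frequencies come from there too; the two barriers have the same kind of zero: the reactant at its lowest located minimum; at 1.0 kcal/mol or less a gap counts as too close to call; zero-point-corrected means that the zero-point energy of the harmonic vibrations is added to the electronic energy.

In electronic energy the calculation gives 20.5 kcal/mol for the cyclobutyl member and 22.5 kcal/mol for the isobutyl member, a gap of 2.0 kcal/mol with the cyclobutyl member as the lower.

In the zero-point-corrected energy, the cyclobutyl member has a barrier of 18.4 kcal/mol and the isobutyl member one of 20.6 kcal/mol, a gap of 2.2 kcal/mol with the cyclobutyl member as the lower.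

From electronic energy to the zero-point-corrected energy the cyclobutyl member's barrier moves by -2.1 kcal/mol and the isobutyl member's by -1.9 kcal/mol; the isobutyl member's barrier less the cyclobutyl member's makes a gap of +2.0 kcal/mol before the change and of +2.2 kcal/mol after, a move of 0.2 kcal/mol.

For the 397 pairs counted in this class, which 293 reactions make up, barriers move by 1.9 kcal/mol in the median, gaps by 0.2 kcal/mol, each taken without its sign; in eight of ten pairs the gap moves by 0.3 kcal/mol at most; 225 of the pairs have a gap that is called in electronic energy: in the zero-point-corrected energy the order is kept in 211 of these, turned round in none and too close to call in 14; the count takes in this pair too.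

With a further pair of the class in view, the gap in the zero-point-corrected energy is estimated as the gap in electronic energy, plus or minus 0.3 kcal/mol in eight cases of ten; the barriers themselves move at least twice as far: 1.9 kcal/mol in the median against 0.2 kcal/mol; these numbers are on the change of the kind of energy alone, not on how true the harmonic treatment is.

With 0.2 kcal/mol, the move of this pair's gap lies within the allowance of 0.3 kcal/mol; the pair's order holds: the cyclobutyl member has the lower barrier in electronic energy and in the zero-point-corrected energy.

How often such an estimate holds was counted on some computed cases of the class; for further cases it may hold less often.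

The electronic barriers are better taken from ωB97M-V/def2-TZVP, which on the same geometries gives 35.3 kcal/mol for the cyclobutyl member and 36.0 kcal/mol for the isobutyl member. By those values the two barriers are too close to rank. With zero-point energy, by the same corrections as above, they become 33.2 kcal/mol for the cyclobutyl member and 34.1 kcal/mol for the isobutyl member, so there the two barriers are too close to rank.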